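`CC(=O)[N-:4]/[N+:9](C)=[N:7]/C(F)F.FC(F)[C:8]#[CH:2]>>CC(=O)[N:4]1[N:9](C)[N:7](C(F)F)[CH:2]=[C:8]1C(F)F`

`CC(=O)[N-:4]/[N+:9](C)=[N:7]/C(F)(F)F.FC(F)[C:8]#[CH:2]>>CC(=O)[N:4]1[N:9](C)[N:7](C(F)(F)F)[CH:2]=[C:8]1C(F)F`

The pair shown is made of two reactions of a single class: from left to right as drawn, a 1,3-dipolar cycloaddition of an azimine to an alkyne each time.

Both reactions have the same alkyne on the left-hand side, with a hydrogen on C2 and, on C8, a difluoromethyl group that belongs to both members. Both also have the same chain of three nitrogen atoms in the azimine, N4, N9 and N7. In that chain N4 carries an acetyl group and the formal negative charge, and N9 carries a methyl group and the formal positive charge. On the right-hand side of each member stands one neutral molecule with a ring of five atoms: N4, N9, N7, C2 and C8.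

The changes of bonds are the same in the two members. The right-hand side has two bonds that the left-hand side lacks, N7-C2 and N4-C8, and these close the ring. N7-N9, a double bond on the left-hand side, drops to a single bond. C2-C8, a triple bond on the left-hand side, stands as a double bond on the right-hand side. Every pair of atoms bonded on the left-hand side stays bonded on the right-hand side.

The one group that changes from member to member is the substituent on N7: difluoromethyl in the difluoromethyl member, trifluoromethyl in the trifluoromethyl member, with fluorine in the place of the hydrogen of that group. It sits on N7, an atom whose bonds change, on both sides: on the left-hand side at the end of the chain, on the right-hand side on a ring atom bonded to N9 and C2.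

The same structures, those optimised in the gas phase, are used in both media; the four reaction energies are electronic energies, computed at B3LYP-D3(BJ)/def2-SVP; two reaction energies within 1.0 kcal/mol of each other are too close to call; otherwise the more negative one is named as the lower; for both members the reaction energy is taken between the separate, relaxed molecules of the two sides, right-hand side less left-hand side.

For the reaction energy in the gas phase the calculation returns -72.1 kcal/mol for the difluoromethyl member and -72.2 kcal/mol for the trifluoromethyl member, 0.1 kcal/mol from each other: no lower member is named.

The reaction energies in a conductor-like polarizable continuum model of acetonitrile are -68.2 kcal/mol (the difluoromethyl member) and -66.5 kcal/mol (the trifluoromethyl member); the two differ by 1.7 kcal/mol, with the difluoromethyl member the lower.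

The difference, the trifluoromethyl member's reaction energy less the difluoromethyl member's, is itself a reaction energy: that of a formal exchange, the trifluoromethyl member's reaction run forwards and the difluoromethyl member's run backwards.

On going from the gas phase to the conductor-like model of acetonitrile the reaction energy of the difluoromethyl member shifts by +3.9 kcal/mol, the one of the trifluoromethyl member by +5.7 kcal/mol; the difference reads -0.1 kcal/mol in the gas phase and +1.7 kcal/mol in the conductor-like model of acetonitrile and so changes by 1.8 kcal/mol.

For this class the count runs over 570 pairs, which draw on 377 reactions: a reaction energy shifts by 6.7 kcal/mol in the median, a difference by 1.4 kcal/mol (sizes only); eight in ten differences change by 3.1 kcal/mol at most; of 447 pairs with a lower member in the gas phase, that member is still the lower in the conductor-like model of acetonitrile in 399, the other one in 4, and the call is too close in 44; this pair was itself counted.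

On a further pair from this class, carry the difference in the gas phase over unchanged; eight times out of ten the difference in the conductor-like model of acetonitrile lies within 3.1 kcal/mol of that; the ranking is kept in 399 of 447 ranked pairs; single reaction energies are shifted at least twice as much, 6.7 kcal/mol against 1.4 kcal/mol in the median; the 3.1 kcal/mol reflects how the differences scatter, not how accurate the continuum model is.

This pair's own difference changes by 1.8 kcal/mol between the two settings, within the rule's 3.1 kcal/mol; in the gas phase no lower member can be named, while in the conductor-like model of acetonitrile the difluoromethyl member lies lower.

How often such an estimate holds was counted on some computed cases of the class; for further cases it may hold less often.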